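`C[C@:5]1(c2ccc(Br)cc2)[CH:2]=[CH:7][O:3]1`

Notes on this one, starting from what sits on the reacting atoms. C5 bears a methyl group and a para-bromophenyl ring, has no hydrogen, and is a stereocentre as drawn. Its ring neighbour C2 bears one hydrogen, and C7 bears one hydrogen too. O3 bears nothing beyond its two ring bonds. The bromine stands para to the aryl carbon attached to C5, so it is three bonds of the aryl ring removed from any reacting atom's neighbour, and nothing on the aryl ring changes.

The step as drawn: `C[C@:5]1(c2ccc(Br)cc2)[CH:2]=[CH:7][O:3]1>>C/[C:5](c1ccc(Br)cc1)=[CH:2]/[CH:7]=[O:3]`. The step drawn here, read from left to right, is a four-electron ring opening of a 2H-oxete.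

The reactant is a four-membered ring of three carbons and one oxygen. Going round it: O3 is joined to C5 and to C7, C5 is joined to C2, and C2 is joined to C7 by the ring's double bond. C7 is therefore an alkene carbon carrying the oxygen, and C5 is the saturated carbon on the other side of that oxygen. No atom enters or leaves, so reactant and product are isomers.

O3-C5 breaks, and the ring opens. O3-C7 rises to a double bond, and C7 is now an aldehyde carbon. C2-C5 rises to a double bond, and C7-C2 drops to a single bond. The product is an open-chain enal whose C5 is an alkene carbon, no longer a stereocentre. As drawn, the aryl ring is cis to C7 across the new double bond and the methyl group is trans to it.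

On geometries from B3LYP-D3(BJ)/def2-SVP throughout: electronic energies in the gas phase, with barriers from the reactant at its lowest located minimum. From M06-2X/def2-TZVP to ωB97M-V/def2-TZVP this step's barrier goes from 29.0 kcal/mol to 26.2 kcal/mol: by -2.8 kcal/mol. Its class, 206 steps computed alike, has a median of -2.7 kcal/mol for that change, with eight of ten from -3.1 kcal/mol to -2.3 kcal/mol: this step lies inside that span. For a next step of this class computed alike: add the class's median to the barrier at M06-2X/def2-TZVP and allow for 0.4 kcal/mol: so near the sum came to the barrier at ωB97M-V/def2-TZVP in eight of ten or more of these steps. For this step too the sum came within the allowance: 26.3 kcal/mol, 0.1 kcal/mol from its barrier at ωB97M-V/def2-TZVP.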